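Bonds to make and bonds to break, named by atom labels, come straight off the drawing: `COc1ccc([C:7]#[N+:9][CH2-:8])cc1.O=C[CH:2]=[CH2:3]>>COc1ccc([C:7]2=[N:9][CH2:8][CH2:3][C@@H:2]2C=O)cc1`. As drawn, from left to right, this step is a 1,3-dipolar cycloaddition of a nitrile ylide to an alkene.

Two bonds form, C7-C2 and C8-C3. No bond breaks as drawn, and no atom leaves either molecule: every atom of the two partners ends up in the one product. C2-C3 drops to a single bond.

One partner, `[CH2-:8][N+:9]#[C:7]c1ccc(OC)cc1`, is the nitrile ylide. Its reacting chain runs from C7 through N9 to C8. C7 carries a para-methoxyphenyl group and is tied to N9 by a triple bond. N9 bears the formal positive charge and has a single bond to C8, a methylene end with two hydrogens and the formal negative charge.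

The other partner, `[CH2:3]=[CH:2]C=O`, is acrolein, a three-carbon aldehyde. Its double bond joins C2 and C3. C2 carries one hydrogen and the formyl group, and C3 is the methylene end, with two hydrogens.

The pairing as drawn puts the aryl-bearing carbon C7 onto the formyl-bearing carbon C2, and the methylene end C8 onto the methylene end C3.

The product, `COc1ccc([C:7]2=[N:9][CH2:8][CH2:3][C@@H:2]2C=O)cc1`, has one new five-membered ring, made of C7, C2, C3, C8 and N9. C7 keeps the aryl group and now has a double bond to nitrogen, with both formal charges gone. C2 keeps the formyl group and its hydrogen and is a stereocentre, drawn as a single configuration.

Both barriers are electronic energies in the gas phase, counted from the complex of the two partners, on geometries from B3LYP-D3(BJ)/def2-SVP. From the separated molecules this step's barrier at B3LYP/def2-SVP reads 0.0 kcal/mol; they first bind to a complex 2.8 kcal/mol below them, and from that complex the barriers here are counted. One caution: in a basis of this size each partner borrows the other's basis functions once the two are close, which lowers the complex and the transition state by a few kcal/mol against the separated molecules (basis-set superposition). 2.8 kcal/mol at B3LYP/def2-SVP, 1.5 kcal/mol at B3LYP-D3(BJ)/def2-SVP: this step's barrier moves by -1.3 kcal/mol between the two. Of its class 193 steps are computed alike: for them that move has a median of -2.3 kcal/mol, and eight of ten lie between -3.2 kcal/mol and -1.1 kcal/mol: this step lies inside that span. The barrier at B3LYP/def2-SVP with the class's median added came within 1.2 kcal/mol of the barrier at B3LYP-D3(BJ)/def2-SVP in eight of ten or more of these steps: allow for as much on a next step of the class. For this step too the sum came within the allowance: 0.5 kcal/mol, 1.0 kcal/mol from its barrier at B3LYP-D3(BJ)/def2-SVP; without the median added the miss is 1.3 kcal/mol; this step is one of the 193 steps counted.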